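In `C[C:9](=O)[N:4](C)[CH2:8]CO>>C/[N:4]=[CH:8]\CO.C[CH:9]=O`, C9-H8 has to be made and C8-H8 and N4-C9 have to be broken: what barrier does this take at each of two kinds of calculation, and what is to be allowed for on a next step of its class? The steps of its class are taken from two public data sets and computed anew: those in which the same pattern of bonds between the same elements forms, breaks and changes in order. The reactant `C[C:9](=O)[N:4](C)[CH2:8]CO` is a neutral, open-chain tertiary amide with no formal charge on any atom. Its carbonyl carbon C9 carries a methyl group, the carbonyl oxygen and N4. N4 carries C9, a methyl group and C8, and it has no hydrogen. C8 is a methylene carbon: it carries N4, H8, one further hydrogen and a hydroxymethyl group. The hydroxyl group stands one carbon beyond C8, and none of its bonds changes; the same is true of both methyl groups and the carbonyl oxygen. In this one step H8 passes from C8 to C9: the C8-H8 bond breaks and the C9-H8 bond forms. The N4-C9 bond also breaks, and the C8-N4 bond rises to a double bond. At the saddle point the reacting atoms C9, N4, C8 and H8 form a ring of four atoms. The step ends in two molecules. One is the imine `C/[N:4]=[CH:8]\CO`, in which N4 now bears its methyl group and a double bond to C8, and C8 bears one hydrogen and the hydroxymethyl group. The other is acetaldehyde `C[CH:9]=O`, in which C9 bears the former H8 in the place of N4. Gas phase, electronic energies, barriers from the minimum at the reactant end of the path; the geometries come from B3LYP-D3(BJ)/def2-SVP. From B3LYP/def2-SVP to B3LYP-D3(BJ)/def2-SVP this step's barrier goes from 85.7 kcal/mol to 85.1 kcal/mol: by -0.6 kcal/mol. Eight of ten of the 86 steps of its class computed alike show a move between -0.7 kcal/mol and +0.2 kcal/mol, with a median of -0.3 kcal/mol: this step lies inside that span. The class's median move, -0.3 kcal/mol, is small: what counts on a next step of this class computed alike is the allowance: the barrier at B3LYP/def2-SVP with the median added came within 0.5 kcal/mol of the barrier at B3LYP-D3(BJ)/def2-SVP in eight of ten or more of these steps. This step's own sum, 85.4 kcal/mol, misses its barrier at B3LYP-D3(BJ)/def2-SVP by 0.3 kcal/mol: within the allowance; taken as it is, the barrier at B3LYP/def2-SVP misses that at B3LYP-D3(BJ)/def2-SVP by 0.6 kcal/mol; this step is one of the 86 steps counted.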